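`CO[C:7](=[CH2:6])[CH2:5][O:1][C:8](OC)=[S:9]`

Start with the groups around the reacting atoms. O1 sits on the methylene carbon C5, and C5 is joined to C7. C7 carries a methoxy group and a double bond to the methylene end C6. On the other side of O1 stands C8, which carries a second methoxy group and the doubly bonded sulfur S9. The step as drawn is `CO[C:7](=[CH2:6])[CH2:5][O:1][C:8](OC)=[S:9]>>CO[C:7]([CH2:6][S:9][C:8](OC)=[O:1])=[CH2:5]`.

As drawn, from left to right, this step is a [3,3] rearrangement of an O-allylic thiono compound to the S-allylic thiolo compound, drawn as one step.

Which bonds have to change? The two sides of the drawing settle that. S9-C6 forms and O1-C5 breaks. C8-O1 rises to a double bond and S9-C8 drops to a single bond. C5-C7 rises to a double bond and C7-C6 drops to a single bond. Both methoxy groups stay on the carbons that carry them in the reactant.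

Where was the saddle point found? It and the minima on both sides were optimised at B3LYP-D3(BJ)/def2-SVP in gas phase. At the saddle point the reacting atoms form a ring of six atoms, a chair. Every other level in this text is a single point on those geometries.

How high is the barrier, and what does each level give for it? Unless something else is named, an energy here is an electronic energy at B3LYP-D3(BJ)/def2-SVP in the gas phase and a barrier is counted from the reactant at its lowest located minimum. For this step the geometry's own level gives a barrier of 30.0 kcal/mol in electronic energy above the reactant at its lowest located minimum at B3LYP-D3(BJ)/def2-SVP in the gas phase. The first single point yields a barrier of 33.9 kcal/mol in electronic energy above the reactant at its lowest located minimum at PBE0-D3(BJ)/def2-SVP//B3LYP-D3(BJ)/def2-SVP in the gas phase. Next comes a barrier of 36.6 kcal/mol in electronic energy above the reactant at its lowest located minimum at M06-2X/6-311+G(d,p)//B3LYP-D3(BJ)/def2-SVP in the gas phase. Then stands a barrier of 37.9 kcal/mol in electronic energy above the reactant at its lowest located minimum at M06-2X/def2-TZVP//B3LYP-D3(BJ)/def2-SVP in the gas phase. The remaining single point yields a barrier of 35.4 kcal/mol in electronic energy above the reactant at its lowest located minimum at ωB97X-D/6-311+G(d,p)//B3LYP-D3(BJ)/def2-SVP in the gas phase.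

And how do the two ends of the step stand against each other? The geometry's own level has a reaction energy that comes to -15.4 kcal/mol in electronic energy between the reactant and the product, each at its lowest located minimum at B3LYP-D3(BJ)/def2-SVP in the gas phase. The first single point yields a reaction energy that comes to -15.5 kcal/mol in electronic energy between the reactant and the product, each at its lowest located minimum at PBE0-D3(BJ)/def2-SVP//B3LYP-D3(BJ)/def2-SVP in the gas phase. Next comes a reaction energy that comes to -15.9 kcal/mol in electronic energy between the reactant and the product, each at its lowest located minimum at M06-2X/6-311+G(d,p)//B3LYP-D3(BJ)/def2-SVP in the gas phase. Then stands a reaction energy that comes to -15.4 kcal/mol in electronic energy between the reactant and the product, each at its lowest located minimum at M06-2X/def2-TZVP//B3LYP-D3(BJ)/def2-SVP in the gas phase. The remaining single point yields a reaction energy that comes to -17.6 kcal/mol in electronic energy between the reactant and the product, each at its lowest located minimum at ωB97X-D/6-311+G(d,p)//B3LYP-D3(BJ)/def2-SVP in the gas phase.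

How far does each barrier lie from the one at the geometry's own level? Taking the levels in the same order, going from B3LYP-D3(BJ)/def2-SVP to PBE0-D3(BJ)/def2-SVP//B3LYP-D3(BJ)/def2-SVP, in electronic energy in the gas phase, raises the barrier, counted from the reactant at its lowest located minimum, by 3.9 kcal/mol. Next, going from B3LYP-D3(BJ)/def2-SVP to M06-2X/6-311+G(d,p)//B3LYP-D3(BJ)/def2-SVP, in electronic energy in the gas phase, raises the barrier, counted from the reactant at its lowest located minimum, by 6.6 kcal/mol. Then, going from B3LYP-D3(BJ)/def2-SVP to M06-2X/def2-TZVP//B3LYP-D3(BJ)/def2-SVP, in electronic energy in the gas phase, raises the barrier, counted from the reactant at its lowest located minimum, by 7.9 kcal/mol. Finally, going from B3LYP-D3(BJ)/def2-SVP to ωB97X-D/6-311+G(d,p)//B3LYP-D3(BJ)/def2-SVP, in electronic energy in the gas phase, raises the barrier, counted from the reactant at its lowest located minimum, by 5.4 kcal/mol.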